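`Cc1ccc2c(c1NC(=O)c1ccccc1)OCC[C:2]2=[O:6].[RuH:4]<-1<-2<-3<-4<-56(<-[NH:1](CC[O]6)C)<-[cH]6[c]5(C)[cH]1[c]4([cH]3[c]62C)C`

The organic partner is a chromanone, with a benzamide and a methyl group on neighbouring carbons of its benzene ring, and it meets a ruthenium complex at its ketone, C2-O6. Here is the step, chromanone ketone and ruthenium complex side by side: `Cc1ccc2c(c1NC(=O)c1ccccc1)OCC[C:2]2=[O:6].[RuH:4]<-1<-2<-3<-4<-56(<-[NH:1](CC[O]6)C)<-[cH]6[c]5(C)[cH]1[c]4([cH]3[c]62C)C>>Cc1ccc2c(c1NC(=O)c1ccccc1)OCC[C@H:2]2[OH:6].[Ru:4]1<-2<-3<-4<-5<-6([O]CC[N:1]1C)<-[cH]1[c]6(C)[cH]5[c]2([cH]3[c]14C)C`

What happens here is the reduction of a carbonyl group by a ruthenium hydride and the amine bound beside it. At the start Ru4 holds mesitylene and an amino alkoxide. Ru4 carries H4 directly, and the amine N1 on the same metal carries H1 and a methyl group. By the drawing, C2-H4 and O6-H1 form, and Ru4-H4 and N1-H1 break. Geometries and energies rest on the neural network potential OrbMol v2. At the start and at the end the two drawn molecules form a single complex.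

The forecaster was given the drawing, the kind of step, the method and a note on the starting form, and no number. The forecaster reasoned that the mesitylene ring and the anionic alkoxide arm pushed electron density onto the metal and made H4 strongly hydridic. It judged H1 only moderately acidic, yet expected it to hold O6 by a hydrogen bond, making the start an already joined pair whose hydrogen bond had to be partly paid for in the barrier. It took the ketone for a poor acceptor, reasoning that C2 was conjugated with an aryl ring carrying a donating ring oxygen and that reduction gave this up. It expected one concerted, asynchronous step in which the hydride led and the proton lagged, with O6 taking on alkoxide character as it drew on H1. It placed the saddle point moderately late for the hydride. It judged the end an unsaturated amido complex, helped by nitrogen donation into the metal and by a hydrogen bond from the new alcohol, and reasoned that the new carbon-hydrogen and oxygen-hydrogen bonds almost balanced the cost.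

Now the calculated path. At the saddle point the hydride lies nearer to carbon than to the metal but still bridges both, and the proton is on the move. At the top C2-H4 reads 1.21 Å, and at the top Ru4-H4 stands at 1.94 Å. On C2-H4 in the transition structure the forecaster gave 1.52 Å, which is 0.31 Å too long. On Ru4-H4 at the transition state the forecaster said 1.76 Å, which is 0.18 Å too short. The proton comes next. N1-H1 reads 1.18 Å at the top, and O6-H1 is 1.31 Å at the top. O6-C2 reads 1.33 Å at the top, and Ru4-N1 reads 2.10 Å at the top. At the top the angle Ru4-H4-C2 comes to 155°, and at the top the angle N1-H1-O6 comes to 173°. No bond lengths are given for the start and the end, as too few were checked. The path runs through to the alcohol, and it is less sure that no ion pair, with the hydride alone moved, lies on the way behind a saddle point of its own.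

OrbMol v2 was fitted to ωB97M-V/def2-TZVPD, and a small network trained at this level on like steps corrected the electronic energies. Zero-point energy is missing from the electronic energies, and a hydrogen moves in this step. Counting starts at the starting minimum, in gas-phase electronic energy. The step takes a climb of 14.8 kcal/mol to the saddle point. Only one starting conformer and arrangement of the partners was followed. The guess of 10.0 kcal/mol for the barrier was 4.8 kcal/mol too low. The end lies 6.2 kcal/mol above the start. The end then faces a barrier that comes to 8.6 kcal/mol for the way back. On end minus start the forecaster offered 4.0 kcal/mol, which is 2.2 kcal/mol too low. Just this one step of the cycle was calculated.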